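`C[C@@:6]1([CH:2]=O)[CH:1]=[CH:8][CH:5]=[C:4]1C1CCCC1>>C[C:6]1=[C:4](C2CCCC2)[CH:5]=[CH:8][C@H:1]1[CH:2]=O`

`C[C@@:6]1([CH:2]=O)[CH:1]=[CH:8][CH:5]=[C:4]1[N+](=O)[O-]>>C[C:6]1=[C:4]([N+](=O)[O-])[CH:5]=[CH:8][C@H:1]1[CH:2]=O`

One class holds both reactions shown: taken from left to right as drawn, either one is a [1,5]-sigmatropic shift of an acyl group around a cyclopentadiene ring.

The single change between the two structures is the group on C4: a cyclopentyl group in the cyclopentyl member, a nitro group in the nitro member. The rest of these notes goes for both reactions. On the left-hand side stands a cyclopentadiene ring, running C6, C1, C8, C5, C4. C6 is the saturated ring carbon, and it carries a methyl group and the formyl group, whose carbon is C2. On the right-hand side stands an isomer built on the same ring atoms: C1 is now the saturated ring carbon, carrying the formyl group and one hydrogen, and C6 carries the methyl group alone. As drawn, C2-C1 forms and C2-C6 breaks. Around the ring, C6-C4 rises to a double bond, C8-C5 rises to a double bond, C1-C8 drops to a single bond and C5-C4 drops to a single bond. The varied group sits on C4 on each side. C4 is itself an atom of two of these ring bonds, and it is next to C6, the atom at which C2-C6 breaks. C1 lies two bonds from C4, through C6.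

Reaction energies are ranked with their signs, the more negative being the lower, and not ranked at 1.0 kcal/mol or less apart; neither the kind of energy nor the medium changes: each number is an electronic reaction energy in the gas phase; one definition serves both members: right-hand side less left-hand side, taken between the reactant and the product, each at its lowest located minimum; the structures of reactants and products were optimised once, at B3LYP-D3(BJ)/def2-SVP, and both levels use them.

The reaction energies at M06-2X/def2-TZVP are 0.3 kcal/mol (the cyclopentyl member) and -1.0 kcal/mol (the nitro member): the nitro member is lower in reaction energy by 1.3 kcal/mol.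

At ωB97M-V/def2-TZVP the reaction energy of the cyclopentyl member is -0.1 kcal/mol and that of the nitro member -0.8 kcal/mol: too close to call, the difference being 0.7 kcal/mol.

The nitro member's reaction energy less the cyclopentyl member's equals the energy of an exchange on paper, in which the nitro member's reaction runs forwards and the cyclopentyl member's backwards.

The shifts from M06-2X/def2-TZVP to ωB97M-V/def2-TZVP are -0.4 kcal/mol (the cyclopentyl member) and +0.2 kcal/mol (the nitro member): the difference goes from -1.3 kcal/mol to -0.7 kcal/mol, a change of 0.6 kcal/mol.

Within the class (155 counted pairs from 129 reactions), the median shift of a reaction energy is 0.2 kcal/mol in size, the median change of a difference 0.1 kcal/mol; eight in ten differences change by 0.3 kcal/mol or less; of 61 pairs with a lower member at M06-2X/def2-TZVP, that member is still the lower at ωB97M-V/def2-TZVP in 58, the other one in none, and the call is too close in 3; this pair was itself counted.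

On a further pair from this class, the difference at ωB97M-V/def2-TZVP can be put equal to the one at M06-2X/def2-TZVP, a rule that is off by 0.3 kcal/mol or less eight times out of ten; the ranking is kept in 58 of 61 ranked pairs; one reaction energy alone shifts by 0.2 kcal/mol in the median, at least double the 0.1 kcal/mol of a difference; the 0.3 kcal/mol reflects how the differences scatter, not how accurate either level is.

Carried over unchanged, this pair's difference would be off by 0.6 kcal/mol, outside the 0.3 kcal/mol allowed; the nitro member lies lower at M06-2X/def2-TZVP, while at ωB97M-V/def2-TZVP no lower member can be named.

How often such an estimate holds was counted on some computed cases of the class; for further cases it may hold less often.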